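How high is the barrier for this step, and how far does that number differ from level to level?

Start with the left side of `COC(=O)[C:10]1=[C:4](c2ccccn2)[O:1][C:2](=[O:3])[C:5]1=[O:7]>>COC(=O)[C:10]([C:4](c1ccccn1)=[O:1])=[C:5]=[O:7].[C-:2]#[O+:3]`. The reactant holds a five-membered ring of O1, C2, C5, C10 and C4. C2 carries O3 as a carbonyl oxygen and sits between O1 and C5. C5 carries O7, another carbonyl oxygen. C10 bears the methyl ester group, C4 bears the pyridine ring through the carbon next to the ring nitrogen, and a double bond joins C10 and C4.

Now read across the arrow. Two bonds break, O1-C2 and C2-C5, and that frees C2 with O3 as the small molecule on the right. The ring is gone on that side. C10-C4 drops to a single bond, O1-C4 rises to a double bond, C5-C10 rises to a double bond, and C2-O3 rises to a triple bond. C10 keeps its ester group, C4 keeps the pyridine ring and is now a ketone carbon, and C5 with O7 forms the ketene end.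

The step drawn here, read from left to right, is a loss of carbon monoxide from a furan-2,3-dione to an alpha-oxoketene.

Two questions stay open from the drawings alone. How high is the saddle point above the reactant? And how far do that height and the reaction energy differ from one level to another?

The saddle point and the minima on both sides were optimised at B3LYP-D3(BJ)/def2-SVP, and every other level here is a single point on those structures. Energies are given in electronic energy at B3LYP-D3(BJ)/def2-SVP in the gas phase, unless something else is named, and a barrier is counted from the reactant at its lowest located minimum. For the step as drawn, the calculation gives a barrier in electronic energy above the reactant at its lowest located minimum at B3LYP-D3(BJ)/def2-SVP in the gas phase that comes to 28.0 kcal/mol, with a 19.0 kcal/mol reaction energy in electronic energy between the separate, relaxed molecules of the two sides at B3LYP-D3(BJ)/def2-SVP in the gas phase beside it.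

The single points come next, one functional after another, and one basis set after another within each functional. The structures stay as they are throughout.

The list opens with a barrier in electronic energy above the reactant at its lowest located minimum at B3LYP/6-31G(d)//B3LYP-D3(BJ)/def2-SVP in the gas phase that comes to 27.0 kcal/mol, alongside a 15.7 kcal/mol reaction energy in electronic energy between the separate, relaxed molecules of the two sides at B3LYP/6-31G(d)//B3LYP-D3(BJ)/def2-SVP in the gas phase. Set against B3LYP-D3(BJ)/def2-SVP, B3LYP/6-31G(d)//B3LYP-D3(BJ)/def2-SVP moves the barrier, counted from the reactant at its lowest located minimum, by 1.0 kcal/mol, which counts as about the same, both in electronic energy in the gas phase.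

The next single point brings a barrier in electronic energy above the reactant at its lowest located minimum at B3LYP/def2-SVP//B3LYP-D3(BJ)/def2-SVP in the gas phase that comes to 28.6 kcal/mol, and with it a 15.8 kcal/mol reaction energy in electronic energy between the separate, relaxed molecules of the two sides at B3LYP/def2-SVP//B3LYP-D3(BJ)/def2-SVP in the gas phase. Set against B3LYP-D3(BJ)/def2-SVP, B3LYP/def2-SVP//B3LYP-D3(BJ)/def2-SVP moves the barrier, counted from the reactant at its lowest located minimum, by 0.6 kcal/mol, which counts as about the same, both in electronic energy in the gas phase.

Then comes a barrier in electronic energy above the reactant at its lowest located minimum at B3LYP-D3(BJ)/def2-TZVP//B3LYP-D3(BJ)/def2-SVP in the gas phase that comes to 24.8 kcal/mol, paired with a 12.5 kcal/mol reaction energy in electronic energy between the separate, relaxed molecules of the two sides at B3LYP-D3(BJ)/def2-TZVP//B3LYP-D3(BJ)/def2-SVP in the gas phase. Set against B3LYP-D3(BJ)/def2-SVP, B3LYP-D3(BJ)/def2-TZVP//B3LYP-D3(BJ)/def2-SVP lowers the barrier, counted from the reactant at its lowest located minimum, by 3.2 kcal/mol, both in electronic energy in the gas phase.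

Two single points remain. One of them yields a barrier in electronic energy above the reactant at its lowest located minimum at M06-2X/6-311+G(d,p)//B3LYP-D3(BJ)/def2-SVP in the gas phase that comes to 26.7 kcal/mol, paired with a 9.9 kcal/mol reaction energy in electronic energy between the separate, relaxed molecules of the two sides at M06-2X/6-311+G(d,p)//B3LYP-D3(BJ)/def2-SVP in the gas phase. Set against B3LYP-D3(BJ)/def2-SVP, M06-2X/6-311+G(d,p)//B3LYP-D3(BJ)/def2-SVP lowers the barrier, counted from the reactant at its lowest located minimum, by 1.3 kcal/mol, both in electronic energy in the gas phase.

The calculation closes the list with a barrier in electronic energy above the reactant at its lowest located minimum at M06-2X/def2-TZVP//B3LYP-D3(BJ)/def2-SVP in the gas phase that comes to 27.9 kcal/mol, alongside an 11.2 kcal/mol reaction energy in electronic energy between the separate, relaxed molecules of the two sides at M06-2X/def2-TZVP//B3LYP-D3(BJ)/def2-SVP in the gas phase. Set against B3LYP-D3(BJ)/def2-SVP, M06-2X/def2-TZVP//B3LYP-D3(BJ)/def2-SVP moves the barrier, counted from the reactant at its lowest located minimum, by 0.1 kcal/mol, which counts as about the same, both in electronic energy in the gas phase.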